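I read the two drawings before anything else. The benzyl member is `[CH:8](=[CH:9]\Cc1ccccc1)/[CH2:5][B:2]1OCCO1`. The 4-bromophenyl member is `Brc1ccc(/[CH:9]=[CH:8]/[CH2:5][B:2]2OCCO2)cc1`. Both carry a boron, B2, held in a ring through two oxygens. In both, B2 sits on the methylene carbon C5, C5 is joined to C8, and C8 has a double bond to C9. The product of each member has boron on C9 and a terminal double bond at C5-C8. Here is the step for the benzyl member: `c1ccc(C/[CH:9]=[CH:8]/[CH2:5][B:2]2OCCO2)cc1>>c1ccc(C[C@@H:9]([CH:8]=[CH2:5])[B:2]2OCCO2)cc1`. B2-C9 forms and B2-C5 breaks. C8-C9 drops to a single bond, and C5-C8 rises to a double bond. Boron walks from one end of the three carbons to the other.

Now the one change. It sits on C9, the atom that takes up the new bond to boron. In one member a methylene stands between C9 and a phenyl ring. In the other the ring is attached to C9 directly, with a bromine across the ring from that point.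

The forecaster reasoned that the ring on C9 of the 4-bromophenyl member would stay conjugated with the allyl system in the transition state. The forecaster reasoned that this ring would stabilize the charge building on the allyl carbons, and that the bromine would help. The forecaster thought the methylene of the benzyl member would insulate its ring. It reasoned that C9 would then act as if it carried a simple alkyl group, which would give no such stabilization. The forecaster concluded that the 4-bromophenyl member would have the lower barrier, and that the gap would be clear.

Energies now. Unless something else is named, an energy here is an electronic energy at ωB97M-V/def2-TZVP on geometries from B3LYP-D3(BJ)/def2-SVP in the gas phase, and a barrier is counted from the reactant at its lowest located minimum. The order of the pair: the blind forecast that the 4-bromophenyl member would have the lower barrier does not hold: the barrier in electronic energy above the reactant at its lowest located minimum at ωB97M-V/def2-TZVP//B3LYP-D3(BJ)/def2-SVP in the gas phase for the benzyl member, 38.9 kcal/mol, is lower than that for the 4-bromophenyl member, 40.5 kcal/mol. The blind forecast of 2.5 kcal/mol for the gap by which the 4-bromophenyl member would lie below the other, both barriers taken in electronic energy above the reactant at its lowest located minimum at ωB97M-V/def2-TZVP//B3LYP-D3(BJ)/def2-SVP in the gas phase, came out 4.1 kcal/mol too large. I write the effect of the change down plainly: the barrier in electronic energy above the reactant at its lowest located minimum at ωB97M-V/def2-TZVP//B3LYP-D3(BJ)/def2-SVP in the gas phase of the benzyl member lies 1.6 kcal/mol below that of the 4-bromophenyl member.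

On to the transition states, one member at a time. The bond orders are of Wiberg's kind, in the IAO basis, at B3LYP-D3(BJ)/def2-SVP. The varied group sits on C9. The bond to ask about next is B2-C9, and then B2-C5. I take the 4-bromophenyl member: B2-C9 at the transition state of the 4-bromophenyl member, 1.83 Å, is shorter than B2-C5, 1.92 Å. Now the benzyl member: B2-C5 at the transition state of the benzyl member, 1.91 Å, is longer than B2-C9, 1.80 Å. How far has each bond come there? B2-C9 and B2-C5 are about equally far along at the transition state of the benzyl member. I set the two members side by side: the two members are about the same in the B2-C9 distance, the B2-C5 distance, the share of its change in bond order that B2-C9 has made and the share of its change in bond order that B2-C5 has made, all at the transition state. Where on the path does the saddle point stand? The transition state is central in both members.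

Where does the step end? The reaction energy in electronic energy between the separate, relaxed molecules of the two sides at ωB97M-V/def2-TZVP//B3LYP-D3(BJ)/def2-SVP in the gas phase for the benzyl member, 0.8 kcal/mol, is lower than that for the 4-bromophenyl member, 4.5 kcal/mol. One more look at the barriers: the barrier in electronic energy above the reactant at its lowest located minimum at B3LYP-D3(BJ)/def2-SVP in the gas phase for the benzyl member, 40.5 kcal/mol, is lower than that for the 4-bromophenyl member, 42.0 kcal/mol.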